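The step as drawn is `S=C(Nc1ccc(-c2nnc([S@@:3]([CH2:2][CH:7]=[CH2:5])=[O:6])o2)cc1)N1CCOCC1>>C1N(C(Nc2ccc(cc2)-c2nnc(o2)[S:3][O:6][CH2:5][CH:7]=[CH2:2])=S)CCOC1`. What sits on the reacting atoms? On the left, S3 carries O6, the methylene carbon C2 and a carbon of the oxadiazole ring. C2 is joined to C7, and C7 is double-bonded to the terminal carbon C5. The other carbon of the oxadiazole ring bears an aryl group with a thiourea unit and a morpholine ring, and these atoms carry no labels. This is a [2,3]-sigmatropic shift of an allyl sulfoxide.

What has to change? On the right, C2 has lost S3, and O6 sits between S3 and C5. One bond forms, C5-O6, and one breaks, C2-S3. C7-C2 rises to a double bond, C5-C7 drops to a single bond, and S3-O6 turns into a single bond.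

What has to be known about the two bonds that are made and broken? Each needs a reference length. The calculation finds C2-S3 measuring 1.84 Å at the reactant end of the path and C5-O6 measuring 1.45 Å at the end of the path. How long are they at the saddle point? The optimised structure there has lengths of 2.04 Å for C5-O6 and 2.39 Å for C2-S3 at the transition state.

Lengths need a second measure beside them: the Wiberg bond orders stem from GFN2-xTB. How much bond do these two atom pairs share at the saddle point? The computed values are a bond order of 0.32 for C5-O6 in the transition structure and a bond order of 0.36 for C2-S3. And the three bonds that only change order? The sulfur-oxygen link carries a bond order of 1.64 for S3-O6. The allyl unit has a bond order of 1.48 for C7-C2 and a bond order of 1.46 for C5-C7.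

That leaves the energy, and a sceptic asks what stands behind it. As for energies, barriers count from the minimum at the start of the path, in gas-phase electronic energy, save where noted. Both energies and geometries were obtained with the neural network potential OrbMol v2. How high is the saddle point? This step has a barrier that comes to 20.1 kcal/mol. And where does the step come out? The calculation closes it with a -5.7 kcal/mol reaction energy from start to end of the path. One starting conformer stands behind the barrier. The potential approximates ωB97M-V/def2-TZVPD. The energy of the saddle point was lowered by three tenths of a kcal/mol, a correction fitted to DFT on related steps. The sign of the gas-phase reaction energy is no guide to solution, where an allylic sulfoxide is as a rule favoured over its sulfenate, though less so with an electron-poor ring on sulfur.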